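In `C[C:4]1=[N+:7]([O-:2])CCC1`, C4 carries a methyl group and N7 carries O2; the positive charge stands on N7 and the negative one on O2. Three methylene groups link N7 back to C4 in a ring. In `CS[C:6]#[C:3]C`, a methylthio group stands on C6 and a methyl group on C3, with a triple bond between these two carbons.

What do the two molecules make of each other? The reaction as drawn is `C[C:4]1=[N+:7]([O-:2])CCC1.CS[C:6]#[C:3]C>>CS[C:6]1=[C:3](C)[O:2][N:7]2CCC[C@:4]21C`. As drawn, from left to right, this step is a 1,3-dipolar cycloaddition of a nitrone to an alkyne. Two bonds form, C4-C6 and O2-C3, and C4-N7 drops to a single bond, while C3-C6 drops to a double bond.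

What might one expect from these structures alone? The forecaster reasoned that building a quaternary centre at C4 against a disubstituted alkyne would cost energy. It reasoned that the sulfur group would narrow the frontier gap of the alkyne and partly make up for that cost. The forecaster reasoned that trading the triple bond and the pi system of the dipole for two new sigma bonds would release a great deal of energy. It thought that the weak nitrogen-oxygen bond and the bicyclic framework would give some of that back.

How high is the barrier? The setting, unless another is named: electronic energy, ωB97M-V/def2-TZVP//B3LYP-D3(BJ)/def2-SVP, the gas phase, with a barrier measured from the separated molecules. The calculation finds a barrier that comes to 10.5 kcal/mol in electronic energy above the separated molecules at ωB97M-V/def2-TZVP//B3LYP-D3(BJ)/def2-SVP in the gas phase. The blind forecast of 17.0 kcal/mol for the barrier in electronic energy above the separated molecules at ωB97M-V/def2-TZVP//B3LYP-D3(BJ)/def2-SVP in the gas phase proved 6.5 kcal/mol too high.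

What becomes of that barrier in other kinds of energy? Zero-point energy brings a barrier that comes to 11.8 kcal/mol in electronic energy with zero-point energy above the separated molecules at ωB97M-V/def2-TZVP//B3LYP-D3(BJ)/def2-SVP in the gas phase. The next quantity is the heat taken up on the way to the saddle point, with the thermal motions of the molecules and the pressure-volume term counted. For enthalpy, the computed value is a barrier that comes to 11.1 kcal/mol in enthalpy above the separated molecules at ωB97M-V/def2-TZVP//B3LYP-D3(BJ)/def2-SVP in the gas phase. Free energy brings in a barrier that comes to 26.2 kcal/mol in free energy (harmonic, 1 atm) above the separated molecules at ωB97M-V/def2-TZVP//B3LYP-D3(BJ)/def2-SVP in the gas phase. The treatment of the low modes yields a barrier that comes to 26.1 kcal/mol in free energy (low modes after Grimme, 1 atm) above the separated molecules at ωB97M-V/def2-TZVP//B3LYP-D3(BJ)/def2-SVP in the gas phase. A change of standard state gives a barrier that comes to 24.3 kcal/mol in free energy (harmonic, 1 M) above the separated molecules at ωB97M-V/def2-TZVP//B3LYP-D3(BJ)/def2-SVP in the gas phase, and beside it stands a barrier that comes to 24.2 kcal/mol in free energy (low modes after Grimme, 1 M) above the separated molecules at ωB97M-V/def2-TZVP//B3LYP-D3(BJ)/def2-SVP in the gas phase.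

What do other levels say on the same geometries? One set of structures, the saddle point and the minima on both sides as optimised at B3LYP-D3(BJ)/def2-SVP, gives a barrier in electronic energy above the separated molecules in the gas phase of 5.9 kcal/mol at B3LYP-D3(BJ)/def2-SVP, 6.2 kcal/mol at B3LYP-D3(BJ)/6-31G(d), 10.2 kcal/mol at M06-2X/6-311+G(d,p), 12.6 kcal/mol at ωB97X-D/6-311+G(d,p) and 10.5 kcal/mol at ωB97M-V/def2-TZVP. Starting from the level of the geometries, going from B3LYP-D3(BJ)/def2-SVP to B3LYP-D3(BJ)/6-31G(d)//B3LYP-D3(BJ)/def2-SVP, in electronic energy in the gas phase, moves the barrier, counted from the separated molecules, by 0.3 kcal/mol: the two values count as about the same. Beside this, going from B3LYP-D3(BJ)/def2-SVP to M06-2X/6-311+G(d,p)//B3LYP-D3(BJ)/def2-SVP, in electronic energy in the gas phase, raises the barrier, counted from the separated molecules, by 4.3 kcal/mol, and going from B3LYP-D3(BJ)/def2-SVP to ωB97X-D/6-311+G(d,p)//B3LYP-D3(BJ)/def2-SVP, in electronic energy in the gas phase, raises the barrier, counted from the separated molecules, by 6.7 kcal/mol.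

Where does the step lead? The path has a -41.9 kcal/mol reaction energy in electronic energy between the minima at the two ends of the path at ωB97M-V/def2-TZVP//B3LYP-D3(BJ)/def2-SVP in the gas phase. The geometry level gives a -37.7 kcal/mol reaction energy in electronic energy between the minima at the two ends of the path at B3LYP-D3(BJ)/def2-SVP in the gas phase. The free molecules show a -50.5 kcal/mol reaction energy in electronic energy between the separate, relaxed molecules of the two sides at ωB97M-V/def2-TZVP//B3LYP-D3(BJ)/def2-SVP in the gas phase. The blind forecast of -35.0 kcal/mol for the reaction energy in electronic energy between the separate, relaxed molecules of the two sides at ωB97M-V/def2-TZVP//B3LYP-D3(BJ)/def2-SVP in the gas phase proved 15.5 kcal/mol too high.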